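How high is the barrier of this step, and from where is that number counted?

Let us begin with the drawing: `O=[c:5]1[o:2][c:6](-c2ccc(-c3ccccc3F)o2)[n:9][s:3]1>>O=[C:5]=[O:2].Fc1ccccc1-c1ccc([C:6]#[N+:9][S-:3])o1`. The reactant is a five-membered ring. C5 carries the exocyclic oxygen and stands between O2 and S3. C6 stands between O2 and N9 and bears a furan ring, and that furan carries a fluorophenyl ring. Two bonds break, C6-O2 and S3-C5. The step drawn here, read from left to right, is a loss of carbon dioxide from a 1,3,4-oxathiazol-2-one to a nitrile sulfide.

From the structures, one would expect two bonds to stretch at once in a cyclic transition state, with neither fragment yet stabilised. The forecaster reasoned that the furan ring should delocalise positive character at C6 and N9. The forecaster expected a barrier eased somewhat by that furan ring. The forecaster judged that forming carbon dioxide would pay for much of the cost of the energetic nitrile sulfide. It expected an uphill reaction energy all the same, since the nitrile sulfide would be a high-energy species.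

To put a number on the climb, note that what follows is electronic energy at ωB97M-V/def2-TZVP on geometries from B3LYP-D3(BJ)/def2-SVP in the gas phase wherever nothing else is named, with each barrier counted from the reactant at its lowest located minimum. The calculation gives a 43.4 kcal/mol barrier in electronic energy above the reactant at its lowest located minimum at ωB97M-V/def2-TZVP//B3LYP-D3(BJ)/def2-SVP in the gas phase. The blind forecast of 32.0 kcal/mol for the barrier in electronic energy above the reactant at its lowest located minimum at ωB97M-V/def2-TZVP//B3LYP-D3(BJ)/def2-SVP in the gas phase lies 11.4 kcal/mol under the calculated value.

Next, the starting point of the count. The left side holds one molecule, so the count starts from that molecule. The path itself offers a second starting point, and counting from it yields a 43.4 kcal/mol barrier in electronic energy above the minimum at the reactant end of the path at ωB97M-V/def2-TZVP//B3LYP-D3(BJ)/def2-SVP in the gas phase.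

Now let us keep the geometries and change the level. With the saddle point and the minima on both sides kept as optimised at B3LYP-D3(BJ)/def2-SVP, the barrier in electronic energy above the reactant at its lowest located minimum in the gas phase comes to 35.1 kcal/mol at B3LYP-D3(BJ)/def2-SVP, 35.9 kcal/mol at B3LYP/6-31G(d), 34.8 kcal/mol at B3LYP-D3(BJ)/def2-TZVP, 39.9 kcal/mol at M06-2X/6-311+G(d,p) and 43.4 kcal/mol at ωB97M-V/def2-TZVP. Each shift is taken against the level of the geometries. Going from B3LYP-D3(BJ)/def2-SVP to B3LYP/6-31G(d)//B3LYP-D3(BJ)/def2-SVP, in electronic energy in the gas phase, moves the barrier, counted from the reactant at its lowest located minimum, by 0.8 kcal/mol, which counts as about the same. Likewise, going from B3LYP-D3(BJ)/def2-SVP to B3LYP-D3(BJ)/def2-TZVP//B3LYP-D3(BJ)/def2-SVP, in electronic energy in the gas phase, moves the barrier, counted from the reactant at its lowest located minimum, by 0.3 kcal/mol, which counts as about the same. Then, going from B3LYP-D3(BJ)/def2-SVP to M06-2X/6-311+G(d,p)//B3LYP-D3(BJ)/def2-SVP, in electronic energy in the gas phase, raises the barrier, counted from the reactant at its lowest located minimum, by 4.8 kcal/mol.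

Where does the step lead? The path ends with a 17.9 kcal/mol reaction energy in electronic energy between the minima at the two ends of the path at ωB97M-V/def2-TZVP//B3LYP-D3(BJ)/def2-SVP in the gas phase. The geometries' own level yields a 7.7 kcal/mol reaction energy in electronic energy between the minima at the two ends of the path at B3LYP-D3(BJ)/def2-SVP in the gas phase. The separate molecules come to a 21.9 kcal/mol reaction energy in electronic energy between the separate, relaxed molecules of the two sides at ωB97M-V/def2-TZVP//B3LYP-D3(BJ)/def2-SVP in the gas phase. The blind forecast of 7.0 kcal/mol for the reaction energy in electronic energy between the separate, relaxed molecules of the two sides at ωB97M-V/def2-TZVP//B3LYP-D3(BJ)/def2-SVP in the gas phase lies 14.9 kcal/mol under the calculated value.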